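`C[N+:9](=[CH2:5])[N-:2]C(=O)C(F)(F)F.CNC(=O)[CH:1]=[CH2:7]>>CNC(=O)[C@H:1]1[N:2](C(=O)C(F)(F)F)[N:9](C)[CH2:5][CH2:7]1`

`C[N+:9](=[CH2:5])[N-:2]C(=O)C(F)(F)F.C1CC1[CH:1]=[CH2:7]>>C[N:9]1[CH2:5][CH2:7][C@H:1](C2CC2)[N:2]1C(=O)C(F)(F)F`

The pair shown is made of two reactions of a single class: each time, from left to right as drawn, a 1,3-dipolar cycloaddition of an azomethine imine to an alkene.

The methylcarbamoyl member and the cyclopropyl member have the same molecule on the left-hand side: N9 carries a methyl group and a positive charge and is double-bonded to the methylene carbon C5, and it is also bonded to N2, which carries a negative charge and the trifluoroacetyl group. The second molecule on the left-hand side is, in each member, an alkene with the methylene end C7 double-bonded to C1. The right-hand side of each member is one molecule, with a five-membered ring of C1, N2, N9, C5 and C7 and no formal charges.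

The same changes apply to both members. C5-C7 forms and N2-C1 forms, and these two new bonds close the ring. C5-N9 drops to a single bond, and C7-C1 drops to a single bond. No link between two atoms is lost entirely.

The one group that is changed is the group on C1. In the methylcarbamoyl member, C1 is bonded to the carbonyl carbon of that group, whose nitrogen carries a methyl group. In the cyclopropyl member, C1 is bonded to one carbon of a three-membered ring. On the left-hand side, the group sits on C1, an atom of the double bond. On the right-hand side, it sits on the same atom, now a ring atom bonded to N2 and C7.

For both members the reaction energy is taken between the separate, relaxed molecules of the two sides, right-hand side less left-hand side; which member has the lower, that is the more negative, reaction energy is said only for differences above 1.0 kcal/mol; at neither level is a structure relaxed again: reactants and products stand as optimised at B3LYP-D3(BJ)/def2-SVP; only the level changes; the reaction energies stay electronic and in the gas phase.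

The reaction energies at B3LYP-D3(BJ)/def2-SVP are -51.8 kcal/mol (the methylcarbamoyl member) and -44.9 kcal/mol (the cyclopropyl member), so that the methylcarbamoyl member lies 6.9 kcal/mol lower.

The methylcarbamoyl member's reaction energy at B3LYP-D3(BJ)/def2-TZVP amounts to -41.4 kcal/mol, the cyclopropyl member's to -35.6 kcal/mol: a difference of 5.8 kcal/mol, and the methylcarbamoyl member lies lower.

The cyclopropyl member's reaction energy less the methylcarbamoyl member's equals the energy of an exchange on paper, in which the cyclopropyl member's reaction runs forwards and the methylcarbamoyl member's backwards.

The methylcarbamoyl member's reaction energy shifts by +10.4 kcal/mol between B3LYP-D3(BJ)/def2-SVP and B3LYP-D3(BJ)/def2-TZVP; the cyclopropyl member's shifts by +9.3 kcal/mol; the difference was +6.9 kcal/mol and becomes +5.8 kcal/mol: a change of 1.1 kcal/mol.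

In this class, where 288 pairs of 303 reactions are counted, the median shift of a reaction energy is 8.8 kcal/mol in size, the median change of a difference 0.5 kcal/mol; eight in ten differences change by 1.1 kcal/mol or less; a lower member can be named at B3LYP-D3(BJ)/def2-SVP in 200 pairs: at B3LYP-D3(BJ)/def2-TZVP the same member is lower in 179, the other in none, and the call is too close in 21; the pairs counted for the class include this pair.

If a further pair from the class is to be judged, no correction is applied: the difference at B3LYP-D3(BJ)/def2-SVP is taken over at B3LYP-D3(BJ)/def2-TZVP, and eight times out of ten that misses by 1.1 kcal/mol or less; the ranking is kept in 179 of 200 ranked pairs; single reaction energies are shifted at least twice as much, 8.8 kcal/mol against 0.5 kcal/mol in the median; whether either level is right in itself, these counts do not say.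

The rule, applied to this pair, misses by 1.1 kcal/mol, within the 1.1 kcal/mol allowed; the ranking is the same both times: the methylcarbamoyl member lies lower at B3LYP-D3(BJ)/def2-SVP and at B3LYP-D3(BJ)/def2-TZVP.

How often such an estimate holds was counted on some computed cases of the class; for further cases it may hold less often.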